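`CC(C)(OC(F)(F)F)[C:2]#[CH:4].C[S:7][OH:6]>>CC(C)(OC(F)(F)F)/[CH:2]=[CH:4]/[S@:7](C)=[O:6]`

`CC(C)(c1cccc(Cl)c1)[C:2]#[CH:4].C[S:7][OH:6]>>CC(C)(c1cccc(Cl)c1)/[CH:2]=[CH:4]/[S@:7](C)=[O:6]`

The two reactions drawn here belong to one class: read from left to right, each is a syn addition of a sulfenic acid to an alkyne over five centres, giving the vinyl sulfoxide.

The single change between the two structures is one group on the alkyne. The trifluoromethoxy member carries a trifluoromethoxy group, bound through its oxygen, and the 3-chlorophenyl member carries a benzene ring with a chlorine at the meta position to the point of attachment. Everything else is shared. Each alkyne has C4 at its end, bearing a hydrogen, and C2 as the inner alkyne carbon. C2 is bonded to a carbon that holds two methyl groups, and this dimethyl carbon also holds the changed group. The partner in both members is the same small sulfenic acid, a chain of a methyl group, S7, O6 and H6.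

In both members the O6-H6 bond breaks, the C2-H6 bond forms and the C4-S7 bond forms. C2-C4 is a triple bond in the alkyne and a double bond in the product, and S7-O6 goes from a single to a double bond. The changed group stands on none of these reacting atoms. Its attachment point is the dimethyl carbon, which is next to C2 and has no bond made or broken at it, and this places the group one atom away from the reacting atoms. Each product is a vinyl sulfoxide, with the former H6 on C2 and S7 on C4. The sulfur keeps its methyl group and O6, and it stands across the double bond from the dimethyl carbon.

Either member's barrier starts from the separated molecules; every barrier below is an electronic energy at B3LYP-D3(BJ)/def2-SVP; the energies in both media rest on the geometries optimised in the gas phase; at 1.0 kcal/mol or less a gap counts as too close to call.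

In the gas phase the barrier is 5.4 kcal/mol for the trifluoromethoxy member and 8.5 kcal/mol for the 3-chlorophenyl member: the two lie 3.1 kcal/mol apart, and the trifluoromethoxy member has the lower barrier.

In a conductor-like polarizable continuum model of toluene, the trifluoromethoxy member has a barrier of 7.1 kcal/mol and the 3-chlorophenyl member one of 10.1 kcal/mol; the gap is 3.0 kcal/mol, and the lower barrier is the trifluoromethoxy member's.

The trifluoromethoxy member's barrier moves by +1.7 kcal/mol from the gas phase to the conductor-like model of toluene, the 3-chlorophenyl member's by +1.6 kcal/mol; taken as the 3-chlorophenyl member's barrier less the trifluoromethoxy member's, the gap is +3.1 kcal/mol in the gas phase and +3.0 kcal/mol in the conductor-like model of toluene, a move of 0.1 kcal/mol.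

Over 212 counted pairs, made of 169 reactions of this class, barriers move by 1.7 kcal/mol in the median, gaps by 0.2 kcal/mol, each taken without its sign; in eight of ten pairs the gap moves by 0.4 kcal/mol at most; among the 99 pairs with a called gap in the gas phase the order is the same in the conductor-like model of toluene for 94, the other way round for none and too close to call for 5; this pair is one of those counted.

Should a further pair of this class come up, the gap in the gas phase carries over to the conductor-like model of toluene as it is, within 0.4 kcal/mol in eight cases of ten; a barrier by itself moves by 1.7 kcal/mol in the median, at least twice as far as a gap (0.2 kcal/mol); the 0.4 kcal/mol comes from the spread of the gaps' moves and says nothing of the error of the continuum model.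

With 0.1 kcal/mol, the move of this pair's gap lies within the allowance of 0.4 kcal/mol; the pair's order holds: the trifluoromethoxy member has the lower barrier in the gas phase and in the conductor-like model of toluene.

How often such an estimate holds was counted on some computed cases of the class; for further cases it may hold less often.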